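The reacting atoms and the groups around them can be read off the drawing of the step: `O=[C:5]=[CH:7]/[CH:2]=[C:3](/c1ccccc1)[CH:6]=[CH2:8]>>O=[C:5]1[CH2:8][CH:6]=[C:3](c2ccccc2)[CH:2]=[CH:7]1`. As drawn, from left to right, this step is a six-electron ring closure of a dienylketene to a cyclohexa-2,4-dienone.

What sits at the two carbons that meet? C5 is the central carbon of the ketene: it bears the oxygen and a double bond to C7, and it carries no hydrogen. C8 is the terminal methylene carbon of a vinyl group, and that vinyl group stands on C3. Between these two ends runs the chain of C7, C2, C3 and C6, with a hydrogen on each of C7, C2 and C6 and the phenyl group on C3.

What is the molecule on the other side? It is a ring of six carbon atoms that holds one ketone group. In it, C5 is the carbonyl carbon, with C7 and C8 as its ring neighbours, and C8 is a methylene carbon bonded to C6.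

Which bonds differ between the two sides? C5-C8 forms and closes the ring, and no bond breaks. C7-C2 rises to a double bond, and C3-C6 rises to a double bond. C5-C7 drops to a single bond, C2-C3 drops to a single bond, and C6-C8 drops to a single bond.

The comparison is of electronic energies in the gas phase; the geometries come from B3LYP-D3(BJ)/def2-SVP and stay the same at both levels; a reaction energy is the difference between the minima at the two ends of the path. This step's reaction energy reads -27.1 kcal/mol at M06-2X/def2-TZVP and -29.1 kcal/mol at ωB97M-V/def2-TZVP; that is a shift of -2.0 kcal/mol. Among the 67 steps counted for this class, the shift has a median of -2.0 kcal/mol, eight of ten from -2.4 kcal/mol to -1.8 kcal/mol; this step, one of those counted, lies inside that span. For a further step in this class, the reaction energy at ωB97M-V/def2-TZVP is estimated as the one at M06-2X/def2-TZVP less 2.0 kcal/mol, usually to within 0.4 kcal/mol, as far as that span reaches from the median; such a margin covers the move from one level to the other and says nothing of the error left at the second. Worked on this step, -27.1 kcal/mol less 2.0 kcal/mol makes -29.1 kcal/mol: the value at ωB97M-V/def2-TZVP, to the tenth.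

How often such an estimate holds was counted on some computed cases of the class; for further cases it may hold less often.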